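`COC(=O)[N-:4][N+:5](C)=[CH2:8].c1cc(C[C:3]#[CH:1])co1>>COC(=O)[N:4]1[N:5](C)[CH2:8][CH:1]=[C:3]1Cc1ccoc1`

`COC(=O)[N-:4][N+:5](C)=[CH2:8].COCC[C:3]#[CH:1]>>COCC[C:3]1=[CH:1][CH2:8][N:5](C)[N:4]1C(=O)OC`

The pair shown is made of two reactions of a single class: each time, from left to right as drawn, a 1,3-dipolar cycloaddition of an azomethine imine to an alkyne.

One swap only: the 3-furyl member has a 3-furyl group where the methoxymethyl member has a methoxymethyl group. Left-hand side, both members: the same azomethine imine, `[CH2:8]=[N+:5](C)[N-:4]C(=O)OC`, plus a terminal alkyne. In the azomethine imine, N4 carries the methoxycarbonyl group and the formal negative charge; N5 carries a methyl group and the formal positive charge and is double-bonded to the methylene carbon C8. The terminal alkyne carbon is C1 and the internal one is C3. Right-hand side, both members: one neutral molecule with a five-membered ring of two nitrogens and three carbons. The new bonds are the same two in both members: C8-C1 forms, and N4-C3 forms and closes the ring. No bond is gone outright. C8-N5 drops to a single bond, and C1-C3, triple on the left, is a double bond on the right. The formal charges on N4 and N5 are gone. Now the changed group. On the left it hangs on the methylene attached to C3, with that one carbon between the group and the alkyne. On the right the same methylene is attached to C3 as a ring carbon, and the group stays one carbon away from C3, outside the ring.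

Reactants and products keep the structures optimised at B3LYP-D3(BJ)/def2-SVP, where their harmonic frequencies are computed as well; one definition serves both members: right-hand side less left-hand side, taken between the separate, relaxed molecules of the two sides; two reaction energies within 1.0 kcal/mol of each other are too close to call; otherwise the more negative one is named as the lower; only the kind of energy changes; level and medium stay B3LYP-D3(BJ)/def2-SVP and the gas phase; zero-point correction means adding, for each molecule, the energy that its harmonic vibrations keep at absolute zero. In electronic energy the reaction energy of the 3-furyl member is -72.0 kcal/mol and that of the methoxymethyl member -68.9 kcal/mol; the 3-furyl member's reaction energy is the lower of the two, by 3.1 kcal/mol. Taken in the zero-point-corrected energy, the reaction energy is -67.4 kcal/mol in the 3-furyl member's case and -64.4 kcal/mol in the methoxymethyl member's: the 3-furyl member is lower in reaction energy by 3.0 kcal/mol. The difference, the methoxymethyl member's reaction energy less the 3-furyl member's, is what a formal exchange would cost or give: the methoxymethyl member's reaction forwards together with the 3-furyl member's backwards. The shifts from electronic energy to the zero-point-corrected energy are +4.6 kcal/mol (the 3-furyl member) and +4.5 kcal/mol (the methoxymethyl member); that takes the difference from +3.1 kcal/mol to +3.0 kcal/mol: a change of 0.1 kcal/mol. From 257 reactions of this class 263 pairs were formed and counted: this change of the kind of energy shifts a reaction energy by 4.4 kcal/mol and the difference within a pair by 0.1 kcal/mol, median sizes; in eight pairs out of ten the difference changes by at most 0.3 kcal/mol; of 197 pairs with a lower member in electronic energy, that member is still the lower in the zero-point-corrected energy in 194, the other one in none, and the call is too close in 3; the pairs counted for the class include this pair. If a further pair from the class is to be judged, the difference in the zero-point-corrected energy can be put equal to the one in electronic energy, a rule that is off by 0.3 kcal/mol or less eight times out of ten; the ranking is kept in 194 of 197 ranked pairs; one reaction energy alone shifts by 4.4 kcal/mol in the median, at least double the 0.1 kcal/mol of a difference; agreement between the two settings is counted; the accuracy of the harmonic treatment is a separate matter. Carried over unchanged, this pair's difference would be off by 0.1 kcal/mol, within the 0.3 kcal/mol allowed; and the 3-furyl member keeps the lower reaction energy from electronic energy to the zero-point-corrected energy.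

How often such an estimate holds was counted on some computed cases of the class; for further cases it may hold less often.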